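The forecaster had before it the drawn structures, the list of bonds that change, and the name of the method and the medium. It had no geometry, no energy and no bond order. The reactant is `C[C:5]1([CH3:9])[C:3](=[O:6])C[NH:2]1`, a four-membered ring in which C5 carries two methyl groups and is bonded to both N2 and the carbonyl carbon C3. The product is `C[C:5]1=[C:3]([O-:6])C[NH+:2]1[CH3:9]`, drawn with a formal positive charge on N2 and a formal negative charge on O6. Between the two drawings C9-C5 breaks and C9-N2 forms. C5-C3 rises to a double bond, and C3-O6 drops to a single bond. C9, C5 and N2 make up the ring of three reacting atoms at the saddle point.

The forecaster reasoned that a methyl group is a poor migrating group, since it could not spread electrons while bridging two atoms. It reasoned that the neutral nitrogen would offer no strong pull on the methyl group. The forecaster held that enolate formation from a neutral ketone would be a weak driving force. On the barrier, the forecaster expected a value typical of forced alkyl shifts between centres that nothing activates. The forecaster argued that separated charges with nothing around to stabilise them should put the product above the reactant. From that the forecaster inferred a late transition state, in which the methyl group would already sit mostly on nitrogen. The forming bond to nitrogen was therefore expected to be the shorter of the two, and the breaking bond to carbon was expected to be long.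

Now the geometry of the calculation. The reactant has C9-C5 at 1.54 Å in the reactant as the data set optimised it, and the product has C9-N2 at 1.49 Å in the product as the data set optimised it. The saddle point shows C9-N2 at 1.87 Å and C9-C5 at 2.08 Å at the transition state. For the electronic side of the same picture, charges are IAO charges and bond orders are Wiberg bond orders in the IAO basis, at B3LYP-D3(BJ)/def2-SVP on the data set's geometries. The calculation gives C9-N2 with a bond order of 0.48 at the transition state and C9-C5 with a bond order of 0.40. The two bonds of the ketone unit appear as C5-C3 with a bond order of 1.23 and C3-O6 with a bond order of 1.68. On how far each of the two bonds to the methyl carbon has come: C9-N2 has made 49% of its change in bond order, and C9-C5 has made 62% of its change in bond order. The calculation also finds that on average the two forming and breaking bonds stand at 55% of their change in bond order. The nitrogen carries -0.43 e on N2 in the reactant as the data set optimised it and -0.28 e on N2 at the transition state.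

The energies need their convention stated: what follows is electronic energy at B97-D3/def2-mSVP in the gas phase wherever nothing else is named, with each barrier counted from the reactant as the data set optimised it. The energies at B97-D3/def2-mSVP are those of the data set of Grambow, Pattanaik and Green; the set checked that the motion of the imaginary mode fits the bonds that change and reports no path followed down from the saddle point; bond orders, charges and any energy named at B3LYP-D3(BJ)/def2-SVP are ours, on the data set's geometries. The calculation gives a barrier of 87.7 kcal/mol in electronic energy at B97-D3/def2-mSVP in the gas phase (above the reactant as the data set optimised it). For the two sides it gives a reaction energy of 28.9 kcal/mol in electronic energy at B97-D3/def2-mSVP in the gas phase (between the two sides as the data set optimised them). The way back has a 58.8 kcal/mol reverse barrier in electronic energy at B97-D3/def2-mSVP in the gas phase (above the product as the data set optimised it).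

The verdicts can be taken item by item. On the height: the blind forecast of 66.0 kcal/mol for the barrier in electronic energy at B97-D3/def2-mSVP in the gas phase (above the reactant as the data set optimised it) came out 21.7 kcal/mol too low. On the bond to nitrogen: the blind forecast of 1.95 Å for C9-N2 at the transition state came out 0.08 Å too long, which counts as a hit. On the bond to the ring carbon: the forecast of 2.15 Å for C9-C5 came out 0.07 Å too long, which counts as a hit. On the position of the saddle point: the blind forecast that the transition state would be late does not hold: this is a central transition state.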